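`CCCC[N+:1]([B-:4](F)(F)[CH2:3][CH:7]=[CH2:8])=[CH2:6]`

The ring of atoms in which the bonds change runs from N1 through B4, C3, C7, C8 and C6 back to N1 in the reaction as drawn: `CCCC[N+:1]([B-:4](F)(F)[CH2:3][CH:7]=[CH2:8])=[CH2:6]>>CCCC[N:1]([B:4](F)F)[CH2:6][CH2:8][CH:7]=[CH2:3]`. As drawn, from left to right, this step is a transfer of the allyl group from boron to the imine carbon within the adduct of an allylborane with an imine, over a ring of six, giving an aminoborane.

The molecule on the left is a neutral adduct with two formal charges on neighbouring atoms: the positive charge stands on N1 and the negative charge on B4. A butyl group stands on N1, and two fluorine atoms stand on B4. C6 is the methylene end of the carbon-nitrogen double bond. The allyl group is held to boron through its methylene carbon C3, and its other end, C8, is the methylene end of a carbon-carbon double bond. The molecule on the right is also a single neutral molecule, now with no formal charge on any atom. The new bond joins the two methylene ends, C8 and C6, as C8-C6. The bond that is gone is C3-B4, which leaves boron with three bonds. C7-C3 rises to a double bond. C8-C7 drops to a single bond, and N1-C6 drops to a single bond. On the product side, C3 is a terminal methylene carbon, and the chain on nitrogen runs through C6, C8 and C7 to C3. The allyl group is now attached through the end that did not hold boron.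

For both reaction energies the reactant side's energy is taken off the product side's: a difference between the reactant and the product, each at its lowest located minimum; the level is B3LYP-D3(BJ)/def2-SVP in the gas phase, for geometries and harmonic frequencies too; throughout this class one molecule becomes another; free energies are for ideal gases at 298.15 K, each species at 1 atm; the entropy term of a correction is minus that temperature times the change of entropy, so a loss of entropy gives it a plus sign. This step's reaction energy: -24.8 kcal/mol in electronic energy, -23.5 kcal/mol in free energy; the correction is +1.3 kcal/mol. This correction is made of +1.6 kcal/mol in zero-point energy and thermal enthalpy and -0.3 kcal/mol in the entropy term. Class aside, over 17,607 computed steps in which one molecule becomes another, none larger than 26 non-hydrogen atoms, the corrections have +0.1 kcal/mol as their median, and four in five of them lie from -1.6 kcal/mol to +3.1 kcal/mol; a step of an unknown class can go by the rule by the count of molecules: its electronic reaction energy alone, with a margin of 3.0 kcal/mol. In this one class 192 steps are counted: median correction +1.5 kcal/mol, four fifths of them between +0.5 kcal/mol and +2.6 kcal/mol; this step's own correction lies inside that range. The reaction energy in free energy of a further step of this class is estimated as its electronic reaction energy plus 1.5 kcal/mol, the margin being 1.1 kcal/mol, the greatest distance from the median inside that range; at least four in five of the counted steps lie within it; what the margin covers is the correction's spread, not the error of a reaction energy; a class whose margin is over half of its median (1.1 kcal/mol on 1.5 kcal/mol) settles the correction's sign in four cases of five and leaves its size between +0.5 kcal/mol and +2.6 kcal/mol: the sign carries over, the amount does not. On this step the rule by the count of molecules adds nothing: -24.8 kcal/mol against -23.5 kcal/mol computed, 1.3 kcal/mol apart, inside the count's margin of 3.0 kcal/mol. With the class's median instead, -24.8 kcal/mol plus 1.5 kcal/mol makes -23.3 kcal/mol, 0.2 kcal/mol away from the computed -23.5 kcal/mol, inside the class's margin of 1.1 kcal/mol; the nearer estimate is the class's.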